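`N#[C:6][CH:3](N)[C:2](=O)[NH2:7]`

Let me list the bonds. N7-C6 forms. C3-C6 breaks. C2-N7 breaks. C3-C2 rises to a double bond. That is the whole step, written out as `N#[C:6][CH:3](N)[C:2](=O)[NH2:7]>>N[CH:3]=[C:2]=O.N#[C:6][NH2:7]`.

I start from `N#[C:6][CH:3](N)[C:2]([NH2:7])=O`. C3 carries an amino group, the cyano carbon C6 and the amide carbon C2. C2 carries its oxygen and the amide nitrogen N7. So the amide nitrogen and the cyano carbon sit on neighbouring carbons. I let N7 leave C2 and take C6 with it. What remains on the C3 side is `NC=C=O`. What departs is `N#CN`.

Now the saddle point. The reacting atoms are C2, C3, C6 and N7. At the saddle point they form a ring of four atoms. I commit to that picture and move on.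

The saddle point and the minima on both sides of it were optimised at B3LYP-D3(BJ)/def2-SVP. Every other level is a single point on those geometries. How high is the climb? How does the number differ from one level to the next? What does the dispersion term do to it?

I need a convention before any energy: energies are given in electronic energy at B3LYP-D3(BJ)/def2-SVP in the gas phase, unless something else is named, and a barrier is counted from the minimum at the reactant end of the path.

With the geometry's own level as the start, the calculation finds a barrier in electronic energy above the minimum at the reactant end of the path at B3LYP-D3(BJ)/def2-SVP in the gas phase that comes to 82.5 kcal/mol.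

Next comes the second level of the set. The result is a barrier in electronic energy above the minimum at the reactant end of the path at B3LYP/def2-SVP//B3LYP-D3(BJ)/def2-SVP in the gas phase that comes to 82.9 kcal/mol.

Then the last level of the set. Here I get a barrier in electronic energy above the minimum at the reactant end of the path at ωB97M-V/def2-TZVP//B3LYP-D3(BJ)/def2-SVP in the gas phase that comes to 85.6 kcal/mol.

Now the reaction energies, in the same order of levels. The two product fragments stand against the starting amide with a 40.8 kcal/mol reaction energy in electronic energy between the minima at the two ends of the path at B3LYP-D3(BJ)/def2-SVP in the gas phase. The second set of single points yields a 39.7 kcal/mol reaction energy in electronic energy between the minima at the two ends of the path at B3LYP/def2-SVP//B3LYP-D3(BJ)/def2-SVP in the gas phase. The remaining level returns a 42.2 kcal/mol reaction energy in electronic energy between the minima at the two ends of the path at ωB97M-V/def2-TZVP//B3LYP-D3(BJ)/def2-SVP in the gas phase.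

Only now the shifts. I take them one at a time. At B3LYP-D3(BJ)/def2-SVP, in electronic energy, the D3(BJ) dispersion term moves the barrier, counted from the minimum at the reactant end of the path, by 0.4 kcal/mol, which counts as about the same. As for the change of level, in electronic energy in the gas phase, the change from B3LYP-D3(BJ)/def2-SVP to ωB97M-V/def2-TZVP//B3LYP-D3(BJ)/def2-SVP raises the barrier, counted from the minimum at the reactant end of the path, by 3.1 kcal/mol.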